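Two bonds carry the change in `C/[N:1]=[C:5](\C)[CH2:2][C:9](C)=O`: C9-N1 forms and C2-C9 breaks. The acetyl carbon C9 leaves the methylene carbon C2 and is taken up by the imine nitrogen N1, which gives `C[N:1]([C:9](C)=O)[C:5](C)=[CH2:2]`.

What happens to the atoms between them? C5 is joined to both N1 and C2. As drawn, C2-C5 rises to a double bond, and C5-N1 drops to a single bond. The methylene group becomes the end of an alkene, and the nitrogen becomes that of an amide.

What shape does the saddle point take? N1, C5, C2 and C9 are the reacting atoms, and at the transition state they form a ring of four atoms. C9 passes across it from one end of the three-atom chain to the other.

How high is the climb through such a ring? An energy needs its convention, which is this: what follows is electronic energy at B3LYP-D3(BJ)/def2-SVP in the gas phase wherever nothing else is named, with each barrier counted from the minimum at the reactant end of the path. At the geometry's own level the acyl shift has a 45.0 kcal/mol barrier in electronic energy above the minimum at the reactant end of the path at B3LYP-D3(BJ)/def2-SVP in the gas phase.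

Where does the path end? Between the keto imine and the enamide the same calculation finds a -8.4 kcal/mol reaction energy in electronic energy between the minima at the two ends of the path at B3LYP-D3(BJ)/def2-SVP in the gas phase.

The other levels are single points on these optimised structures, the saddle point and both minima. What does the same functional and basis set give once the dispersion term is left out? The result is a 45.7 kcal/mol barrier in electronic energy above the minimum at the reactant end of the path at B3LYP/def2-SVP//B3LYP-D3(BJ)/def2-SVP in the gas phase. Set against the geometry's own level, in electronic energy in the gas phase, the change from B3LYP-D3(BJ)/def2-SVP to B3LYP/def2-SVP//B3LYP-D3(BJ)/def2-SVP moves the barrier, counted from the minimum at the reactant end of the path, by 0.7 kcal/mol, which counts as about the same. For the two ends of the path this level returns a -7.1 kcal/mol reaction energy in electronic energy between the minima at the two ends of the path at B3LYP/def2-SVP//B3LYP-D3(BJ)/def2-SVP in the gas phase.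

What does the remaining level say of the same structures? Here the shift of C9 has a 47.6 kcal/mol barrier in electronic energy above the minimum at the reactant end of the path at ωB97M-V/def2-TZVP//B3LYP-D3(BJ)/def2-SVP in the gas phase, and the two minima are separated by a -6.4 kcal/mol reaction energy in electronic energy between the minima at the two ends of the path at ωB97M-V/def2-TZVP//B3LYP-D3(BJ)/def2-SVP in the gas phase. How does that barrier stand against the starting value? Computed on the same structures, in electronic energy in the gas phase, the change from B3LYP-D3(BJ)/def2-SVP to ωB97M-V/def2-TZVP//B3LYP-D3(BJ)/def2-SVP raises the barrier, counted from the minimum at the reactant end of the path, by 2.6 kcal/mol.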